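Look at `CC(C)(C)[C@@H:4]([F:1])[CH2:8][SiH3:9]>>CC(C)(C)[CH:4]=[CH2:8].[F:1][SiH3:9]`: you have to make Si9-F1, and you have to break Si9-C8 and C4-F1. As drawn, from left to right, this step is a four-centre beta-elimination of a 2-substituted ethylsilane.

What do you start from? You start from one molecule, `CC(C)(C)[C@@H:4]([F:1])[CH2:8][SiH3:9]`, a silane whose silicon, Si9, bears three hydrogens and the methylene carbon C8. The neighbour of C8 is C4, a stereocentre as drawn, and C4 carries F1, a tert-butyl group and one hydrogen. The four atoms in play form the chain F1, C4, C8, Si9, with fluorine and silicon at its two ends.

Where does F1 end up? It ends up on Si9, in the fluorosilane `F[SiH3]`. What is left of the chain? The alkene `[CH2:8]=[CH:4]C(C)(C)C` is left, in which C8-C4 rises to a double bond. C4 is a carbon of that double bond, and you no longer have a stereocentre there.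

A single level serves throughout, B3LYP-D3(BJ)/def2-SVP in the gas phase, for geometries and harmonic frequencies too; for both reaction energies the reactant side's energy is taken off the product side's: a difference between the separate, relaxed molecules of the two sides; the class is one in which one molecule becomes two. A correction of -2.3 kcal/mol leads from this step's reaction energy of -4.8 kcal/mol in electronic energy to -7.1 kcal/mol with zero-point energy. Every vibration keeps some energy even at absolute zero, its zero-point energy; two molecules made from one have fewer vibrations together than the one had. Taking every class together, over 8,144 computed steps in which one molecule becomes two, none larger than 24 non-hydrogen atoms, the median correction is -3.8 kcal/mol, four in five from -5.0 kcal/mol to -2.4 kcal/mol; for a step whose class is not counted, that gives: electronic reaction energy less 3.8 kcal/mol, margin 1.4 kcal/mol. In this one class 158 steps are counted: median correction -2.2 kcal/mol, four fifths of them between -3.1 kcal/mol and -1.8 kcal/mol; this step's own correction lies inside that range. With the class known, take 2.2 kcal/mol off a further step's electronic reaction energy to get the one with zero-point energy, with a margin of 0.9 kcal/mol, that range's farthest reach from its median; both margins are on the correction between the two kinds of energy, neither on the level's own error. On this step, by the count of molecules alone, -4.8 kcal/mol less 3.8 kcal/mol gives -8.6 kcal/mol, 1.5 kcal/mol from the computed -7.1 kcal/mol: outside the count's margin of 1.4 kcal/mol. Worked with the class's median, -4.8 kcal/mol less 2.2 kcal/mol comes to -7.0 kcal/mol, 0.1 kcal/mol from the computed -7.1 kcal/mol, inside the class's margin of 0.9 kcal/mol; on this step the class's rule is the closer of the two.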